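One bond is made and none is broken in `CC(C)C[C:3]#[N+:4][N-:5]/[CH:7]=[N:6]/C>>CC(C)C[c:3]1[n:6](C)[cH:7][n:5][n:4]1`: C3-N6 forms. The atom N6 carries the methyl group, and C3 carries the isobutyl group. The bonds around the new one are redrawn in the same step: N5-C7 gains double-bond character, C7-N6 drops to a single bond, and C3-N4, a triple bond in the reactant, becomes a ring bond. The product holds a five-membered ring of three nitrogens and two carbons. The step drawn here, read from left to right, is a ring closure of an N-imidoyl nitrile imine to a 4H-1,2,4-triazole.

How high is the barrier to this closure? To which kind of energy does a given value belong, and from which point is it counted? An answer needs a convention: the level is ωB97M-V/def2-TZVP//B3LYP-D3(BJ)/def2-SVP in the gas phase, the energies are given in electronic energy and a barrier is counted from the reactant at its lowest located minimum, unless something else is named. For the bare electronic energy the calculation finds a barrier that comes to 5.5 kcal/mol above the reactant at its lowest located minimum, in electronic energy at ωB97M-V/def2-TZVP//B3LYP-D3(BJ)/def2-SVP in the gas phase.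

The zero-point term comes in next, and the saddle point then stands at a barrier that comes to 4.8 kcal/mol above the reactant at its lowest located minimum, in electronic energy with zero-point energy at ωB97M-V/def2-TZVP//B3LYP-D3(BJ)/def2-SVP in the gas phase. The barrier, counted from the reactant at its lowest located minimum, moves by 0.7 kcal/mol when electronic energy with zero-point energy takes the place of electronic energy at B3LYP-D3(BJ)/def2-SVP in the gas phase: the two values count as about the same. Enthalpy is the following kind, with a barrier that comes to 4.3 kcal/mol above the reactant at its lowest located minimum, in enthalpy at ωB97M-V/def2-TZVP//B3LYP-D3(BJ)/def2-SVP in the gas phase. The barrier, counted from the reactant at its lowest located minimum, falls by 1.2 kcal/mol when enthalpy takes the place of electronic energy at B3LYP-D3(BJ)/def2-SVP in the gas phase. Free energy comes after it, and the harmonic treatment yields a barrier that comes to 6.4 kcal/mol above the reactant at its lowest located minimum, in free energy (harmonic, 1 atm) at ωB97M-V/def2-TZVP//B3LYP-D3(BJ)/def2-SVP in the gas phase. The barrier, counted from the reactant at its lowest located minimum, moves by 0.9 kcal/mol when free energy (harmonic, 1 atm) takes the place of electronic energy at B3LYP-D3(BJ)/def2-SVP in the gas phase: the two values count as about the same.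

The treatment of low modes after Grimme places the entropy of each vibration between that of a harmonic oscillator and that of a free rotor, the closer to the rotor the softer the vibration, and it leaves zero-point energy and enthalpy harmonic. With that treatment the saddle point lies at a barrier that comes to 5.7 kcal/mol above the reactant at its lowest located minimum, in free energy (low modes after Grimme, 1 atm) at ωB97M-V/def2-TZVP//B3LYP-D3(BJ)/def2-SVP in the gas phase. The barrier, counted from the reactant at its lowest located minimum, moves by 0.2 kcal/mol when free energy (low modes after Grimme, 1 atm) takes the place of electronic energy at B3LYP-D3(BJ)/def2-SVP in the gas phase: the two values count as about the same.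

The standard state is the last setting to change. The harmonic treatment then has a barrier that comes to 6.4 kcal/mol above the reactant at its lowest located minimum, in free energy (harmonic, 1 M) at ωB97M-V/def2-TZVP//B3LYP-D3(BJ)/def2-SVP in the gas phase. The treatment of low modes after Grimme has a barrier that comes to 5.7 kcal/mol above the reactant at its lowest located minimum, in free energy (low modes after Grimme, 1 M) at ωB97M-V/def2-TZVP//B3LYP-D3(BJ)/def2-SVP in the gas phase.

From where is the barrier counted? One molecule enters this step, so there is no pair of partners to separate. The minimum at the reactant end of the path is a starting point of its own, and from there the calculation has a barrier that comes to 5.5 kcal/mol above the minimum at the reactant end of the path, in electronic energy at ωB97M-V/def2-TZVP//B3LYP-D3(BJ)/def2-SVP in the gas phase.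

Where does the step lead? The closure has a -51.2 kcal/mol reaction energy between the minima at the two ends of the path, in electronic energy at B3LYP-D3(BJ)/def2-SVP in the gas phase. It also has a -58.8 kcal/mol reaction energy between the minima at the two ends of the path, in electronic energy at ωB97M-V/def2-TZVP//B3LYP-D3(BJ)/def2-SVP in the gas phase.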